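`Fc1ccc([C:9]#[N+:2][O-:1])cc1.C1CC1[C:6]#[CH:4]>>Fc1ccc(-[c:9]2[n:2][o:1][cH:4][c:6]2C2CC2)cc1`

`C[C:9]#[N+:2][O-:1].C1CC1[C:6]#[CH:4]>>C[c:9]1[n:2][o:1][cH:4][c:6]1C1CC1`

The two reactions drawn here belong to one class: read from left to right, each is a 1,3-dipolar cycloaddition of a nitrile oxide to an alkyne.

Swap one group and the 4-fluorophenyl member becomes the methyl member: the 4-fluorophenyl ring on C9 gives way to a methyl group, and everything else in the reacting partners stays as drawn. In the 4-fluorophenyl ring, the fluorine stands at the position opposite the carbon bonded to C9.

Each nitrile oxide is a chain of three reacting atoms: C9 is triple-bonded to N2, N2 carries the positive charge, and O1 on N2 carries the negative charge. The partner is the same molecule in both members, a terminal alkyne. C6 bears a cyclopropyl ring and C4 bears a hydrogen, with a triple bond between them.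

Two bonds form in both members: C9-C6 and O1-C4. No bond breaks as drawn; C9-N2 and C6-C4 are triple bonds in the reactants and ring bonds in the product. The changed group sits directly on C9, an atom that gains a bond, so it is attached right at the reacting atoms.

Each product is an isoxazole, a ring of five atoms running O1, N2, C9, C6, C4 and back to O1. In it, C9 carries the changed group, C6 keeps the cyclopropyl ring and C4 keeps its hydrogen.

Both levels use one set of geometries, optimised at B3LYP-D3(BJ)/def2-SVP; a gap is called only where it is larger than 1.0 kcal/mol; the two barriers have the same kind of zero: the separated molecules; electronic energy and the gas phase apply to every barrier here.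

At B3LYP/def2-SVP the barrier is 19.4 kcal/mol for the 4-fluorophenyl member and 18.9 kcal/mol for the methyl member; with 0.5 kcal/mol between the two, the barriers are too close to call.

The barriers at B3LYP-D3(BJ)/def2-SVP are 11.8 kcal/mol for the 4-fluorophenyl member and 12.9 kcal/mol for the methyl member; the gap is 1.1 kcal/mol, and the lower barrier is the 4-fluorophenyl member's.

The barriers move by -7.6 kcal/mol for the 4-fluorophenyl member and by -6.0 kcal/mol for the methyl member between B3LYP/def2-SVP and B3LYP-D3(BJ)/def2-SVP; the gap, the methyl member's barrier less the 4-fluorophenyl member's, goes from -0.5 kcal/mol to +1.1 kcal/mol: a move of 1.6 kcal/mol.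

Across 342 counted pairs of 234 reactions in this class, a barrier's move has a median size of 6.2 kcal/mol, a gap's move one of 0.4 kcal/mol, and eight of ten gaps move by no more than 1.0 kcal/mol; of the 188 pairs with a called gap at B3LYP/def2-SVP the order is the same at B3LYP-D3(BJ)/def2-SVP for 162, the other way round for none and too close to call for 26; this pair is among those counted.

When a further pair of the class is taken up, the gap at B3LYP-D3(BJ)/def2-SVP is estimated as the gap at B3LYP/def2-SVP, plus or minus 1.0 kcal/mol in eight cases of ten; the barriers themselves move at least twice as far: 6.2 kcal/mol in the median against 0.4 kcal/mol; what is counted is what the change of level does to a pair's gap, not the error of either level.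

This pair's gap moves by 1.6 kcal/mol, beyond the allowance of 1.0 kcal/mol; and an order that cannot be called at B3LYP/def2-SVP is called at B3LYP-D3(BJ)/def2-SVP: the lower barrier is the 4-fluorophenyl member's.

How often such an estimate holds was counted on some computed cases of the class; for further cases it may hold less often.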